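`Fc1c(F)ccc(c1)NC(Nc1[cH:9][c:4]([c:8]([O:10]C)cc1)-[c:6]1[c:2]([Cl:5])cn[n:3]1[CH3:1])=O`

A benzene ring and a pyrazole ring are joined here by one single bond, C4-C6, and your question is what it costs to swing them past each other about that bond. Here is the molecule: `Fc1c(F)ccc(c1)NC(Nc1[cH:9][c:4]([c:8]([O:10]C)cc1)-[c:6]1[c:2]([Cl:5])cn[n:3]1[CH3:1])=O`. Energies and coordinates rest on OrbMol v2 (a neural network potential). C4 belongs to the benzene ring, with C8 and C9 as its ring neighbours; C6 belongs to the pyrazole ring, with C2 and N3 as its ring neighbours. The pyrazole ring holds its pair of nitrogens side by side, N3 and an unlabelled partner. Further along the benzene ring a urea link leads out to a third ring, a difluorophenyl, and we leave that arm aside. No bond forms or breaks: this is a rotation about the bond between two aromatic rings, through the plane. Next to the axis, C9 bears a hydrogen, C8 bears a methoxy group, N3 bears a methyl group and C2 bears a chlorine. Among the labels, O10 is the methoxy oxygen, H1 is one hydrogen of the methyl group on N3, H9 is the hydrogen on C9, and Cl5 is the chlorine on C2. Going through the plane brings C8 past N3 and C9 past C2.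

The drawing leaves several questions open. How far from one plane do the rings sit at rest? Which atoms come nearest as the edges go by, and how near? Does the bond between the rings give, and does the angle at C6 open or close? How tall is the climb, and do the two ends sit at one energy?

Take the shape first. At the saddle point the twist of one ring against the other comes to 0°; it is about 60° in the first minimum and about 60° in the second minimum. The torsion C8-C4-C6-C2 is 180° at the transition state. Where C8 passes N3, the nearest approach is O10···H1 at 2.32 Å. On the edge where C9 faces C2, the closest contact at the saddle point is H9···Cl5 at 2.23 Å. The potential stands in for ωB97M-V/def2-TZVPD. The frame around the turning bond answers next. C4-C6 goes from 1.47 Å through 1.50 Å in the transition structure to 1.47 Å. The angle C4-C6-C2 moves from 130° through 127° at the saddle to 130°. Now for the energies, which answer the heart of your question. Counting starts at the starting minimum, in gas-phase electronic energy. Getting through the plane takes a climb of 15.2 kcal/mol to the saddle point. The barrier is that of a single initial conformer. The end minus the start is 0.1 kcal/mol, too little to call one the lower. The passage with C8 facing C2 was not computed.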